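`CC(C)(C)[S@:4](=[O:2])[S:8][CH2:7]c1cc(F)cc(F)c1>>CC(C)(C)[S:4][OH:2].Fc1cc(F)cc([CH:7]=[S:8])c1`

`CC(C)(C)[S@@:4](=[O:2])[S:8][CH2:7]C1OCCO1>>CC(C)(C)[S:4][OH:2].C1COC([CH:7]=[S:8])O1`

Each of the two reactions drawn here, read from left to right, is a syn elimination of a thiosulfinate over five centres, giving a thiocarbonyl compound and a sulfenic acid.

Both reactions share one framework: a tert-butyl group on S4, the sulfinyl oxygen O2 on S4, and a sulfur-sulfur link from S4 to S8. S8 is bonded in turn to C7, a methylene carbon with two hydrogens, of which H7 is the one that reacts. The reacting atoms H7, O2, S4, S8 and C7 form a ring of five atoms at the transition state. In both reactions H7-O2 forms, while H7-C7 and S8-S4 break. C7-S8 rises to a double bond, and S4-O2 drops to a single bond. The one group that differs stands directly on C7, which is itself a reacting atom. In the 3,5-difluorophenyl member, C7 carries a benzene ring through one ring carbon, with fluorine atoms on the two positions meta to that carbon. In the 1,3-dioxolan-2-yl member, C7 carries a saturated five-membered ring through the carbon that lies between the ring's two oxygen atoms; the other two ring atoms are methylene carbons. One product is common to both reactions: the sulfenic acid, with the tert-butyl group on S4 and S4 bonded to O2, which now bears the former H7. The other product keeps the varied group on C7, where C7 is double-bonded to S8 and carries one remaining hydrogen.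

The barriers are given at B3LYP-D3(BJ)/def2-SVP, in the gas phase, all of them; either member's barrier starts from the reactant at its lowest located minimum; two barriers that lie 1.0 kcal/mol or less apart count as too close to call; one set of geometries, from B3LYP-D3(BJ)/def2-SVP, serves both kinds of energy, and the harmonic frequencies come from there too; a free energy here means 298.15 K and an ideal gas at 1 atm for every molecule. In electronic energy, the 3,5-difluorophenyl member has a barrier of 14.5 kcal/mol and the 1,3-dioxolan-2-yl member one of 20.0 kcal/mol; between the two lies a gap of 5.5 kcal/mol, the 3,5-difluorophenyl member being the lower. In free energy the calculation gives 11.5 kcal/mol for the 3,5-difluorophenyl member and 15.3 kcal/mol for the 1,3-dioxolan-2-yl member; the 3,5-difluorophenyl member's is the lower by 3.8 kcal/mol. With the change of the kind of energy the 3,5-difluorophenyl member's barrier moves by -3.0 kcal/mol and the 1,3-dioxolan-2-yl member's by -4.7 kcal/mol; the gap between the two, counted as the 1,3-dioxolan-2-yl member's barrier less the 3,5-difluorophenyl member's, changes from +5.5 kcal/mol to +3.8 kcal/mol, by 1.7 kcal/mol. Taking the counted pairs of the class together, 79 pairs of 61 reactions, the same change of the kind of energy moves a barrier by 3.1 kcal/mol in the median and a pair's gap by 0.4 kcal/mol, sizes without sign; eight of ten gaps move by 0.7 kcal/mol or less; among the 40 pairs with a called gap in electronic energy the order is the same in free energy for 31, the other way round for none and too close to call for 9; this pair is among those counted. With a further pair of the class in view, take the gap in electronic energy as the estimate of the gap in free energy, usually to within 0.7 kcal/mol; against a gap's 0.4 kcal/mol, a barrier's own median move is 3.1 kcal/mol: twice as much or more; these numbers are on the change of the kind of energy alone, not on how true the harmonic treatment is. This pair's own move of the gap, 1.7 kcal/mol, lies beyond the 0.7 kcal/mol that covers eight cases of ten; the order of the two holds, with the 3,5-difluorophenyl member the lower in electronic energy as in free energy.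

How often such an estimate holds was counted on some computed cases of the class; for further cases it may hold less often.

Oxidised sulfur needs a larger basis than def2-SVP. The electronic barriers are better taken from ωB97M-V/def2-TZVP, which on the same geometries gives 23.9 kcal/mol for the 3,5-difluorophenyl member and 28.4 kcal/mol for the 1,3-dioxolan-2-yl member.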